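`C[C:2](C#N)=[N+:1]=[N-:3].Cl[C:9]#[CH:8]>>C[C@@:2]1(C#N)[N:1]=[N:3][C:9](Cl)=[CH:8]1`

`C[C:2](C#N)=[N+:1]=[N-:3].N#C[C:9]#[CH:8]>>C[C@@:2]1(C#N)[N:1]=[N:3][C:9](C#N)=[CH:8]1`

One class holds both reactions shown: taken from left to right as drawn, either one is a 1,3-dipolar cycloaddition of a diazo compound to an alkyne.

Both reactions share one left-hand molecule, a diazo compound in which C2 carries a methyl group and a cyano group and is double-bonded to N1, which is double-bonded to the terminal N3; N1 bears a formal positive charge and N3 a formal negative one. Its partner on the left-hand side is an alkyne with the triple bond C8-C9 and a hydrogen on C8. C9 bears the one group that differs: a chloro group in the chloro member, a cyano group in the cyano member. The right-hand side of each reaction is a single molecule with a five-membered ring, its atoms in the order C2, N1, N3, C9, C8. In both members, C2-C8 and N3-C9 are new bonds, and they close this ring. C2-N1 drops to a single bond and C8-C9 drops to a double bond. No link between two atoms is gone, and the right-hand side has no formal charges on N1 and N3. The changed group stays on C9, which on the right-hand side is a ring atom bonded to N3 and C8; on both sides, the group sits directly on an atom whose bonds change. The right-hand side of the cyano member has two cyano groups, one on C2 and one on C9.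

Two reaction energies within 1.0 kcal/mol of each other are too close to call; otherwise the more negative one is named as the lower; what is compared throughout is the reaction energy at B3LYP-D3(BJ)/def2-SVP in the gas phase; the same structures, optimised at B3LYP-D3(BJ)/def2-SVP, are used for both kinds of energy, and the harmonic frequencies come from that level; for both members the reaction energy is taken between the separate, relaxed molecules of the two sides, right-hand side less left-hand side; the conditions behind a free energy are an ideal gas at 1 atm for each molecule, and 298.15 K; where two molecules become one, the free motion of two is traded for vibration in one, and the entropy so lost puts the reaction energy in free energy above the electronic one. The chloro member's reaction energy in electronic energy amounts to -51.7 kcal/mol, the cyano member's to -43.2 kcal/mol; the difference comes to 8.5 kcal/mol, and the lower value belongs to the chloro member. In free energy, -35.3 kcal/mol is computed as the reaction energy of the chloro member, -27.0 kcal/mol as that of the cyano member: the chloro member is lower in reaction energy by 8.3 kcal/mol. On paper, the cyano member's reaction forwards and the chloro member's backwards add up to an exchange, whose energy is the cyano member's reaction energy less the chloro member's. As the kind of energy changes, the chloro member's reaction energy shifts by +16.4 kcal/mol, the cyano member's by +16.2 kcal/mol; the difference between the two changes by 0.2 kcal/mol, from +8.5 kcal/mol to +8.3 kcal/mol. Within the class (329 counted pairs from 315 reactions), a reaction energy shifts by 17.5 kcal/mol in the median, a difference by 0.5 kcal/mol (sizes only); eight in ten differences change by 1.3 kcal/mol at most; 261 pairs can be ranked in electronic energy, and in free energy the ranking is unchanged in 231, reversed in none and lost, as too close, in 30; this pair was itself counted. For a pair of the class that was not counted, take the difference as it stands in electronic energy and use that value in free energy: eight pairs out of ten stay within 1.3 kcal/mol; the ranking is kept in 231 of 261 ranked pairs; one reaction energy alone shifts by 17.5 kcal/mol in the median, at least double the 0.5 kcal/mol of a difference; the 1.3 kcal/mol reflects how the differences scatter, not how accurate the harmonic treatment is. Carried over unchanged, this pair's difference would be off by 0.2 kcal/mol, within the 1.3 kcal/mol allowed; the chloro member stays the lower member, in electronic energy and in free energy.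

How often such an estimate holds was counted on some computed cases of the class; for further cases it may hold less often.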